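What has to happen to the bonds in `C/[CH:4]=[C:9](\C)[N:6]=[C:2]=O>>C[C@H:4]1[N:6]2[C:2](=O)[C@@:9]21C`, and how is the barrier of this step to be read?

C9-C2 and C4-N6 are the two bonds to be made; C9-C4 drops to a single bond, and N6-C2 drops to a single bond. Sorted by what happens to the bonds, this step stands with steps that start from one molecule, from a public data set, recomputed at one level, in which likewise a carbon-carbon bond forms, a carbon-nitrogen bond forms, a carbon-carbon double bond becomes a single bond and a carbon-nitrogen double bond becomes a single bond. The class takes in which changing bonds share an atom and leaves out all else in a structure; in size the members go up to 9 non-hydrogen atoms.

The reactant is a single open-chain molecule, an isocyanate group carried on an alkene. C4 bears one hydrogen and a methyl group and is double-bonded to C9. C9 bears a second methyl group and N6, and as drawn the two methyl groups stand on the same side of the double bond. N6 is double-bonded to C2, and C2 is double-bonded to the oxygen at the end of the chain.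

The product is a bicycle of two three-membered rings: one of C4, N6 and C9, the other of C2, N6 and C9, and the two rings share the bond between N6 and C9. N6 now bears three carbons. C2 is the carbonyl carbon of an amide inside its ring. C9 carries no hydrogen, and both C4 and C9 are stereocentres.

In this class one molecule passes through the saddle point; its barriers here are measured from the minimum at the reactant end of the path, at B3LYP-D3(BJ)/def2-SVP, gas phase, on that level's own geometries and harmonic frequencies. A barrier with zero-point energy is the electronic barrier plus the change in the energy that vibrations retain at absolute zero. In electronic energy the barrier is 73.0 kcal/mol, with zero-point energy 71.3 kcal/mol: this step's correction comes to -1.7 kcal/mol. -1.9 kcal/mol is the median correction over 77 of the class's steps, and -2.8 kcal/mol to -0.5 kcal/mol holds four in five of them; the step told here lies inside that range. For a further step of the class: its electronic barrier less 1.9 kcal/mol, margin 1.4 kcal/mol: enough in at least four of five counted steps. Applied here the rule yields 71.1 kcal/mol, the calculation 71.3 kcal/mol; that leaves 0.2 kcal/mol, which is inside the margin.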